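`CC(C)C[C@H:7]1[CH:9]=[CH:1][CH2:8][S:2]1(=O)=O>>CC(C)C/[CH:7]=[CH:9]/[CH:1]=[CH2:8].O=[S:2]=O`

`CC(C)(C)[C@@H:7]1[CH:9]=[CH:1][CH2:8][S:2]1(=O)=O>>CC(C)(C)/[CH:7]=[CH:9]/[CH:1]=[CH2:8].O=[S:2]=O`

The two reactions drawn here belong to one class: read from left to right, each is a cheletropic loss of sulfur dioxide from a 3-sulfolene to a diene.

The isobutyl member and the tert-butyl member differ at one spot, the group on C7. In the isobutyl member a methylene carbon is attached to C7, and the branch comes at the next carbon along, which bears two methyl groups. In the tert-butyl member the carbon attached to C7 is itself the branch point and bears three methyl groups. Each starting material is a five-membered ring of four carbons and one sulfur, and the sulfur carries two oxygens. Around the ring the atoms run C7, C9, C1, C8, S2 and back to C7. C9 and C1 share the ring double bond, C8 is a methylene, and C7 bears one hydrogen beside its group. The same bonds change in both members. C7-S2 and C8-S2 break, and no new bond forms between separate atoms. C7-C9 rises to a double bond, C1-C8 rises to a double bond, and C9-C1 drops to a single bond. The changed group sits directly on C7, an atom that loses its bond to S2. The products are an open-chain diene running C7, C9, C1, C8, with the group still on C7, and sulfur dioxide, which holds S2 and its two oxygens.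

For either member a barrier is the height above the reactant at its lowest located minimum; one set of geometries, from B3LYP-D3(BJ)/def2-SVP, serves both kinds of energy, and the harmonic frequencies come from there too; all barriers here come from one level, B3LYP-D3(BJ)/def2-SVP, in the gas phase; two barriers that lie 1.0 kcal/mol or less apart count as too close to call; for the free energies every molecule counts as an ideal gas at 1 atm and 298.15 K.

In electronic energy the barrier is 19.2 kcal/mol for the isobutyl member and 18.3 kcal/mol for the tert-butyl member; at 0.9 kcal/mol apart the two are too close to call.

The barriers in free energy are 16.3 kcal/mol for the isobutyl member and 14.9 kcal/mol for the tert-butyl member: the two lie 1.4 kcal/mol apart, and the tert-butyl member has the lower barrier.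

The change from electronic energy to free energy moves the isobutyl member's barrier by -2.9 kcal/mol and the tert-butyl member's by -3.4 kcal/mol; the gap, the tert-butyl member's barrier less the isobutyl member's, goes from -0.9 kcal/mol to -1.4 kcal/mol: a move of 0.5 kcal/mol.

Across 397 counted pairs of 293 reactions in this class, a gap moves by 0.4 kcal/mol in the median where a barrier moves by 2.5 kcal/mol (sizes alone), and by 1.2 kcal/mol or less in eight pairs of ten; where the gap is called in electronic energy, in 225 pairs, the order holds in free energy in 179, turns in none and is too close to call in 46; this pair is one of those counted.

Where a further pair of the class comes in, what the gap is in electronic energy serves as the estimate in free energy, and eight of ten stay within 1.2 kcal/mol of that; the barriers themselves move at least twice as far: 2.5 kcal/mol in the median against 0.4 kcal/mol; these numbers leave aside how near the harmonic treatment comes to the truth.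

Here the gap moves by 0.5 kcal/mol, which is within the allowance of 1.2 kcal/mol; too close to call in electronic energy, the pair's order is called in free energy: the tert-butyl member has the lower barrier.

How often such an estimate holds was counted on some computed cases of the class; for further cases it may hold less often.

Outside that comparison, on the same geometries, the more reliable ωB97M-V/def2-TZVP gives electronic barriers of 32.2 kcal/mol for the isobutyl member and 31.0 kcal/mol for the tert-butyl member.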